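Notes to self on the pyrazole pair. Start from what is drawn. The hydroxy member is `C[c:3]1[n:7][nH][c:9](C)[c:5]1O`, the methyl member is `C[c:3]1[n:7][nH][c:9](C)[c:5]1C`. Both rings carry methyl groups on C3 and C9. The only thing changed is the group on C5, the carbon that sits between C3 and C9. The labelled reaction for the hydroxy member is `C[c:3]1[n:7][nH][c:9](C)[c:5]1O>>C[C:3]1=[C:5](O)[C:9]2(C)N[N:7]12`.

What has to happen: N7 reaches across the ring and C9-N7 forms. That closes a three-membered ring made of C9, N7 and the nitrogen that carries hydrogen. The rest is a four-membered ring of C3, C5, C9 and N7, fused along the new bond. C5 itself takes part in no new bond. It is next to C9, which does, and it is one end of the C3-C5 double bond drawn in the product `CC1=C(O)C2(C)NN12`.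

Now the guess from structures alone. The forecaster reasoned that the common cost of taking apart the ring's delocalized pi system would set the main part of both barriers. The group on C5 was expected only to modulate that. The forecaster argued that an oxygen lone pair on C5 would feed density into the C3-C5 fragment while it localizes. It also reasoned that this donation could push density toward C9 and ease the distortion there. A methyl group was expected to help less. The forecaster thought that the hydroxy donation would count for less in the reactant than at the transition state. The hydroxy member should therefore get over the top with less effort.

Convention for the energies: energies are given in electronic energy at ωB97M-V/def2-TZVP//B3LYP-D3(BJ)/def2-SVP in the gas phase, unless something else is named, and a barrier is counted from the minimum at the reactant end of the path. On which member comes out ahead, the blind forecast that the hydroxy member would have the lower barrier does not hold: the barrier in electronic energy above the minimum at the reactant end of the path at ωB97M-V/def2-TZVP//B3LYP-D3(BJ)/def2-SVP in the gas phase for the methyl member, 101.6 kcal/mol, is lower than that for the hydroxy member, 103.9 kcal/mol. From one member to the other, the barrier in electronic energy above the minimum at the reactant end of the path at ωB97M-V/def2-TZVP//B3LYP-D3(BJ)/def2-SVP in the gas phase of the hydroxy member lies 2.3 kcal/mol above that of the methyl member. On the size of the difference, the blind forecast of 2.0 kcal/mol for the gap by which the hydroxy member would lie below the other, both barriers taken in electronic energy above the minimum at the reactant end of the path at ωB97M-V/def2-TZVP//B3LYP-D3(BJ)/def2-SVP in the gas phase, came out 4.3 kcal/mol too large.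

Next, the transition states. For the bond orders, the bond orders are of Wiberg's kind, in the IAO basis, at B3LYP-D3(BJ)/def2-SVP. C9-N7 is the bond to ask about. The calculation finds that the share of its change in bond order that C9-N7 has made at the transition state of the methyl member, 37%, and that at the transition state of the hydroxy member, 36%, are about the same. As to position on the path, the transition state is early in both members.

Where does the step end? The calculation finds that the reaction energy in electronic energy between the minima at the two ends of the path at ωB97M-V/def2-TZVP//B3LYP-D3(BJ)/def2-SVP in the gas phase for the hydroxy member, 71.8 kcal/mol, is lower than that for the methyl member, 74.3 kcal/mol.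

For later comparison, the geometry's own level. For one member the calculation gives a 109.4 kcal/mol barrier in electronic energy above the minimum at the reactant end of the path at B3LYP-D3(BJ)/def2-SVP in the gas phase for the hydroxy member. For the other it gives a 106.8 kcal/mol barrier in electronic energy above the minimum at the reactant end of the path at B3LYP-D3(BJ)/def2-SVP in the gas phase for the methyl member.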